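What could our forecaster see, and what not? It saw the structures, the bonds that change, the level and the medium, and it saw none of the calculated numbers. You start from the same place, so here is the reaction as drawn: `COC[CH2:6][OH:1].CC(C)[N:2]=[CH2:4]>>COC[CH:6]=[O:1].CC(C)[NH:2][CH3:4]`. The step drawn here, read from left to right, is an uncatalysed transfer of two hydrogens from an alcohol to an imine. Partner A is `COC[CH2:6][OH:1]`, which bears O1, H6, C6 and H1, and partner B is `[CH2:4]=[N:2]C(C)C`, which bears N2 and C4.

Read the drawing with me. O1 carries H1, C6 carries H6, and the imine nitrogen N2 is doubly bonded to C4, with an isopropyl group on N2. Going across the arrow, the H1-N2 and H6-C4 bonds form, while the O1-H1 and H6-C6 bonds break. C6-O1 rises to a double bond, and C4-N2 drops to a single bond.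

What did the forecaster make of this? The forecaster pictured H1 passing from O1 to N2 and H6 passing as a hydride from C6 to C4 in one motion. It reasoned that the isopropyl group would make the nitrogen more basic, and that this would pull the proton transfer ahead of the hydride transfer. The forecaster reasoned that moving a hydride between two carbons would be costly with no metal or acid to polarize the imine. It expected that cost to fix the barrier. The forecaster expected a well advanced proton transfer and a trailing hydride transfer, and it committed to a length for both O1-H1 and H1-N2. The forecaster judged that the transition state would be central because the reaction should be mildly exothermic and the overall change in bond order should be balanced.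

Now for the calculation. The saddle point has a single imaginary frequency of 1021i cm-1, and the path has a single stage.

Where does the proton stand? The optimised structure has O1-H1 measuring 0.98 Å at the reactant end of the path, then O1-H1 measuring 1.38 Å at the transition state. The forecast of 1.12 Å for O1-H1 is 0.26 Å shorter than the calculated value.

And the nitrogen end of that transfer? The transition state has H1-N2 measuring 1.14 Å. The forecast of 1.40 Å for H1-N2 is 0.26 Å longer than the calculated value.

Turn to the other hydrogen. For H6, the transition state has H6-C6 measuring 1.26 Å and H6-C4 measuring 1.54 Å.

Lengths alone leave you comparing unlike bonds, so we need a common measure. For that measure, the bond orders are of Wiberg's kind, in the IAO basis and the charges are IAO charges, at B3LYP-D3(BJ)/def2-SVP. How far has each bond come? O1-H1 has covered 64% of the way to its product bond order at the transition state, and H1-N2 has covered 63% of the way to its product bond order. On the carbon side, H6-C6 has covered 36% of the way to its product bond order, and H6-C4 has covered 33% of the way to its product bond order. Over all four, the four forming and breaking bonds have made 49% of their change in bond order on average. The same structure has a synchronicity of 0.80 at the transition state. The blind forecast that the transition state would be central holds: the transition state is central.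

Does charge pass between the two molecules? Partner B has given up 0.05 e of charge at the transition state, and partner A has taken up 0.05 e of charge at the transition state.

That leaves the energy. How high is the climb? Here is the convention for what comes next: unless something else is named, barriers are counted from the separated molecules and given in electronic energy with zero-point energy, in the gas phase, at ωB97M-V/def2-TZVP//B3LYP-D3(BJ)/def2-SVP. What does a continuum around the molecules do? The barrier, counted from the separated molecules, moves by 0.2 kcal/mol on the way from the gas phase into the SMD (solvation model based on density) continuum model of acetonitrile, at B3LYP-D3(BJ)/def2-SVP, in electronic energy: the two values count as about the same. Now compare the methods on the same structures. Keeping the structures of the saddle point and of the minima on both sides as B3LYP-D3(BJ)/def2-SVP gave them, the barrier in electronic energy with zero-point energy above the separated molecules in the gas phase is 16.9 kcal/mol at B3LYP-D3(BJ)/def2-SVP, 25.5 kcal/mol at B3LYP/6-31G(d), 25.1 kcal/mol at M06-2X/6-31G(d), 25.5 kcal/mol at ωB97X-D/def2-TZVP and 27.9 kcal/mol at ωB97M-V/def2-TZVP. The blind forecast of 33.0 kcal/mol for the barrier in electronic energy with zero-point energy above the separated molecules at ωB97M-V/def2-TZVP//B3LYP-D3(BJ)/def2-SVP in the gas phase lies 5.1 kcal/mol over the calculated value.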